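`CC[N+:3](=[CH2:6])[O-:5].C1COC([C:9]#[CH:2])O1`

Start with the ring of five atoms in which the bonds change, C6, N3, O5, C2 and C9, and keep the reaction as drawn in front of you: `CC[N+:3](=[CH2:6])[O-:5].C1COC([C:9]#[CH:2])O1>>CC[N:3]1[CH2:6][C:9](C2OCCO2)=[CH:2][O:5]1`. As drawn, from left to right, this step is a 1,3-dipolar cycloaddition of a nitrone to an alkyne.

Take the left-hand partner, `CC[N+:3](=[CH2:6])[O-:5]`. N3 carries a formal positive charge and holds three groups: a double bond to C6, a single bond to O5 and an ethyl group. O5 carries the formal negative charge, and C6 is a methylene end. You can read C6, N3 and O5 as a chain of three atoms. Now take the other partner, `C1COC([C:9]#[CH:2])O1`. C9 and C2 share the triple bond; C9 bears a ring with two oxygen atoms in it, and C2 bears a hydrogen. Three atoms from the chain and two from the triple bond make up the ring you started with.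

On the right-hand side, `CC[N:3]1[CH2:6][C:9](C2OCCO2)=[CH:2][O:5]1`, those atoms are closed up. Two bonds form: C6-C9 and O5-C2. C6-N3 drops to a single bond. C9-C2 is drawn as a double bond on that side, and N3 and O5 carry no formal charge there.

You need two conventions for the numbers. The level is B3LYP-D3(BJ)/def2-SVP in the gas phase, the energies are given in electronic energy and a barrier is counted from the complex of the two partners, unless something else is named. By bond order is meant the Wiberg bond order in the IAO basis, by charge the IAO charge.

Now follow the path from the reactant end. Look at the pairs C6 with C9 and O5 with C2: 26% into the stretch of the path in which the bonds change, the electronic energy at B3LYP-D3(BJ)/def2-SVP in the gas phase stands at 10.7 kcal/mol above the complex of the two partners; C6-C9 is 2.40 Å long (bond order 0.16), O5-C2 is 2.26 Å long (0.18).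

Where does the transition state lie on this path? The transition state lies at 42% of the stretch of the path in which the bonds change.

How high does it stand? The calculation gives a 13.1 kcal/mol barrier above the complex of the two partners, in electronic energy at B3LYP-D3(BJ)/def2-SVP in the gas phase. Beside it stands a 16.6 kcal/mol barrier above the complex of the two partners, in electronic energy at ωB97M-V/def2-TZVP//B3LYP-D3(BJ)/def2-SVP in the gas phase.

And how far have the two forming bonds come at that point? At the transition state the two forming bonds stand, on average, at 32% of their change in bond order; under 40% counts as early and over 60% as late, so it is early; the per cent of the stretch measures something else, the place on the way. Along the path the bonds change in one stage.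

Turn again to C6-C9 and O5-C2: 74% into the stretch of the path in which the bonds change, the electronic energy at B3LYP-D3(BJ)/def2-SVP in the gas phase stands at 5.6 kcal/mol below the complex of the two partners; C6-C9 is 1.76 Å long (bond order 0.80), O5-C2 is 1.76 Å long (0.75).

The path goes on beyond the point at 74% of that stretch: the energy there is still 39.7 kcal/mol above the minimum at the product end of the path. Across the step the calculation finds a -45.3 kcal/mol reaction energy between the minima at the two ends of the path, in electronic energy at B3LYP-D3(BJ)/def2-SVP in the gas phase.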